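In `[CH3:5][OH:3].Cc1cccc(/[CH:4]=[N:1]/C)c1>>[CH2:5]=[O:3].Cc1cccc([CH2:4][NH:1]C)c1`, which bonds have to be made and which have to be broken?

H5-C4 and H3-N1 are the two that form, and H5-C5 and O3-H3 are the two that break. As drawn, from left to right, this step is an uncatalysed transfer of two hydrogens from an alcohol to an imine.

On the left stands methanol, `[CH3:5][OH:3]`. Its carbon is C5, which carries three hydrogens, H5 among them, and its oxygen is O3, which carries H3. Beside it stands the imine `C/[N:1]=[CH:4]/c1cccc(C)c1`. Its carbon C4 carries one hydrogen and a benzene ring, and that ring has a methyl group meta to C4. Its nitrogen N1 carries a methyl group of its own, drawn on the side of the C4-N1 double bond opposite the ring. On the right stand formaldehyde, `[CH2:5]=[O:3]`, and the amine `C[NH:1][CH2:4]c1cccc(C)c1`. H5 passes from C5 to C4, and H3 passes from O3 to N1. C5-O3 rises to a double bond. C5 keeps two hydrogens, and O3 has none. C4-N1 drops to a single bond. C4 now carries two hydrogens beside the ring, and N1 carries the former H3, its methyl group and C4.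

The comparison is of electronic energies in the gas phase; the geometries come from B3LYP-D3(BJ)/def2-SVP and stay the same at both levels; by reaction energy is meant the difference between the separate, relaxed molecules of the two sides. At M06-2X/def2-TZVP this step's reaction energy is 5.2 kcal/mol; at ωB97M-V/def2-TZVP it is 3.5 kcal/mol, a shift of -1.7 kcal/mol. Among the 168 steps counted for this class, shifts run from -1.6 kcal/mol to -0.9 kcal/mol in eight cases of ten, with a median of -1.2 kcal/mol; this step, one of those counted, lies under that span. For a further step of this class, the estimate of the reaction energy at ωB97M-V/def2-TZVP is the value at M06-2X/def2-TZVP less 1.2 kcal/mol, with a margin of 0.4 kcal/mol, as far as that span reaches from the median; that margin is on the change of level alone. For this step the rule yields 5.2 kcal/mol less 1.2 kcal/mol, that is 4.0 kcal/mol, against 3.5 kcal/mol at ωB97M-V/def2-TZVP; the two values lie 0.5 kcal/mol apart, outside the margin.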